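What happens in this step, atom by atom, and what margin do I keep on a further step like it?

Start with the drawing, `C/[CH:3]=[CH:1]\[CH:9]=[CH2:7].[CH2:8]=[CH2:2]>>C[C@@H:3]1[CH:1]=[CH:9][CH2:7][CH2:8][CH2:2]1`: a methyl group sits on C3, and the other reacting carbons, C7, C8 and C2, carry only hydrogen. As drawn, from left to right, this step is a Diels-Alder reaction. On the left stands the diene `[CH2:7]=[CH:9]/[CH:1]=[CH:3]\C`, a chain of C3, C1, C9 and C7 with double bonds C1-C3 and C7-C9, drawn cis about C1-C3. Beside it stands ethene, `[CH2:8]=[CH2:2]`, whose double bond is C8-C2. On the right stands one molecule, the methylcyclohexene `C[C@@H:3]1[CH:1]=[CH:9][CH2:7][CH2:8][CH2:2]1`, with a six-membered ring of C3, C1, C9, C7, C8 and C2. C7-C8 and C3-C2 are the two new bonds. C1-C3 drops to a single bond, C7-C9 drops to a single bond, and C8-C2 drops to a single bond. C9-C1 rises to a double bond. C3 carries methyl, hydrogen, C1 and C2, and is drawn as a stereocentre.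

Electronic energies in the gas phase are used throughout; the geometries come from B3LYP-D3(BJ)/def2-SVP and stay the same at both levels; reaction energies are differences between the separate, relaxed molecules of the two sides. At B3LYP/def2-SVP this step's reaction energy is -40.7 kcal/mol; at B3LYP-D3(BJ)/def2-SVP it is -46.8 kcal/mol; that is a shift of -6.1 kcal/mol. Among the 4,069 steps counted for this class, the shift has its median at -9.3 kcal/mol; -11.3 kcal/mol to -7.7 kcal/mol holds eight of ten; this step, one of those counted, lies over that span. With a further step of this class in hand, the estimate of the reaction energy at B3LYP-D3(BJ)/def2-SVP is the value at B3LYP/def2-SVP less 9.3 kcal/mol, allowing 2.0 kcal/mol (how far that span reaches from its median); the margin tells how well the one level can stand in for the other in this class, not how accurate either is. This step by the rule: -40.7 kcal/mol less 9.3 kcal/mol comes to -50.0 kcal/mol, against -46.8 kcal/mol at B3LYP-D3(BJ)/def2-SVP, 3.2 kcal/mol away, outside the margin.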